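`CCc1cccc([C:6]#[N+:4][S-:3])c1.C[CH:2]=[CH2:8]>>CCc1cccc([C:6]2=[N:4][S:3][CH2:8][C@@H:2]2C)c1`

`CCc1cccc([C:6]#[N+:4][S-:3])c1.CO[CH:2]=[CH2:8]>>CCc1cccc([C:6]2=[N:4][S:3][CH2:8][C@@H:2]2OC)c1`

One class holds both reactions shown: taken from left to right as drawn, either one is a 1,3-dipolar cycloaddition of a nitrile sulfide to an alkene.

Both reactions start from one and the same nitrile sulfide: a benzene ring with an ethyl group, and meta to it the chain C6, N4, S3, with a formal plus charge on N4 and a formal minus charge on S3. Its partner on the left-hand side is what tells the two apart. In the methyl member it is propene, and in the methoxy member it is methyl vinyl ether. In each case C2 and C8 are the two alkene carbons, and C8 is the bare methylene end.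

Each right-hand side is a single molecule containing a five-membered ring. That ring runs C6, N4, S3, C8, C2 and closes back on C6. Two bonds are new on the right: C6-C2 and S3-C8. C6-N4 is drawn triple on the left and double on the right, and C2-C8 drops to a single bond. The formal charges on N4 and S3 are gone from the drawing.

The one group that changes is the substituent on C2: a methyl group in the methyl member and a methoxy group, joined through its oxygen, in the methoxy member. On the left-hand side it sits on an alkene carbon. On the right-hand side it sits on a ring carbon bonded to C6 and C8. On both sides, then, the group stands directly on an atom whose bonds change.

The same structures, those optimised in the gas phase, are used in both media; lower means more negative or less positive, and a lower member is named only where the two differ by more than 1.0 kcal/mol; neither the kind of energy nor the level changes: each number is an electronic reaction energy at B3LYP-D3(BJ)/def2-SVP; both reaction energies are defined alike: the difference between the separate, relaxed molecules of the two sides, with the left-hand side subtracted.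

The methyl member has a reaction energy of -43.4 kcal/mol in the gas phase, the methoxy member one of -39.3 kcal/mol; the difference comes to 4.1 kcal/mol, and the lower value belongs to the methyl member.

The reaction energies in a conductor-like polarizable continuum model of toluene are -42.8 kcal/mol (the methyl member) and -38.2 kcal/mol (the methoxy member): the methyl member is lower in reaction energy by 4.6 kcal/mol.

The difference, the methoxy member's reaction energy less the methyl member's, is itself a reaction energy: that of a formal exchange, the methoxy member's reaction run forwards and the methyl member's run backwards.

On going from the gas phase to the conductor-like model of toluene the reaction energy of the methyl member shifts by +0.6 kcal/mol, the one of the methoxy member by +1.1 kcal/mol; that takes the difference from +4.1 kcal/mol to +4.6 kcal/mol: a change of 0.5 kcal/mol.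

In this class, where 1,131 pairs of 621 reactions are counted, by size, reaction energies shift by 1.4 kcal/mol in the median and differences change by 0.4 kcal/mol; eight in ten differences change by no more than 0.8 kcal/mol; of 879 pairs with a lower member in the gas phase, that member is still the lower in the conductor-like model of toluene in 854, the other one in 1, and the call is too close in 24; that count includes this pair.

If a further pair from the class is to be judged, the difference in the conductor-like model of toluene can be put equal to the one in the gas phase, a rule that is off by 0.8 kcal/mol or less eight times out of ten; the lower member stays the lower in 854 of 879 pairs that can be ranked; single reaction energies are shifted at least twice as much, 1.4 kcal/mol against 0.4 kcal/mol in the median; agreement between the two settings is counted; the accuracy of the continuum model is a separate matter.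

The rule, applied to this pair, misses by 0.5 kcal/mol, within the 0.8 kcal/mol allowed; and the methyl member keeps the lower reaction energy from the gas phase to the conductor-like model of toluene.

How often such an estimate holds was counted on some computed cases of the class; for further cases it may hold less often.

With the geometries unchanged, a better level, ωB97M-V/def2-TZVP, gives gas-phase reaction energies of -51.3 kcal/mol for the methyl member and -46.9 kcal/mol for the methoxy member.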